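Two bonds have to be made in `CC[CH:3]=[N+:4]=[N-:2].C/[N:6]=[CH:7]/CCC#N>>CC[C@H:3]1[N:4]=[N:2][N:6](C)[C@@H:7]1CCC#N`: C3-C7 and N2-N6. Nothing has to break outright, yet C3-N4 and C7-N6 each drop to a single bond. As drawn, from left to right, this step is a 1,3-dipolar cycloaddition of a diazo compound to an imine. In the drawn product, C3, N4, N2, N6 and C7 close a ring of five atoms.

What has to be known before any barrier is believed? To begin with, where the geometries come from. The saddle point and the minima on both sides were optimised at B3LYP-D3(BJ)/def2-SVP, and every other level in this account is a single point on those geometries. How high is the barrier on them? Is that number a property of the molecules alone, or of the molecules and a level? Here the level is B3LYP-D3(BJ)/def2-SVP in the gas phase, energies are told in electronic energy and a barrier is measured from the separated molecules, save where something else is named. The starting figure is a barrier that comes to 13.7 kcal/mol in electronic energy above the separated molecules at B3LYP-D3(BJ)/def2-SVP in the gas phase.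

What do the other levels say of the same saddle point? The first check brings a barrier that comes to 19.2 kcal/mol in electronic energy above the separated molecules at B3LYP/6-31G(d)//B3LYP-D3(BJ)/def2-SVP in the gas phase. Beside it stands a barrier that comes to 15.6 kcal/mol in electronic energy above the separated molecules at B3LYP-D3(BJ)/def2-TZVP//B3LYP-D3(BJ)/def2-SVP in the gas phase. Two levels share a functional and differ in basis set, and the calculation has for them a barrier that comes to 14.2 kcal/mol in electronic energy above the separated molecules at M06-2X/6-31G(d)//B3LYP-D3(BJ)/def2-SVP in the gas phase and a barrier that comes to 15.8 kcal/mol in electronic energy above the separated molecules at M06-2X/6-311+G(d,p)//B3LYP-D3(BJ)/def2-SVP in the gas phase. That leaves a barrier that comes to 17.7 kcal/mol in electronic energy above the separated molecules at ωB97X-D/def2-TZVP//B3LYP-D3(BJ)/def2-SVP in the gas phase.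

And the other end of the step, the product side? The geometry's own level assigns a reaction energy of -27.9 kcal/mol in electronic energy between the separate, relaxed molecules of the two sides at B3LYP-D3(BJ)/def2-SVP in the gas phase. The next two levels give a reaction energy of -21.3 kcal/mol in electronic energy between the separate, relaxed molecules of the two sides at B3LYP/6-31G(d)//B3LYP-D3(BJ)/def2-SVP in the gas phase and a reaction energy of -22.3 kcal/mol in electronic energy between the separate, relaxed molecules of the two sides at B3LYP-D3(BJ)/def2-TZVP//B3LYP-D3(BJ)/def2-SVP in the gas phase. The pair that shares a functional gives a reaction energy of -33.5 kcal/mol in electronic energy between the separate, relaxed molecules of the two sides at M06-2X/6-31G(d)//B3LYP-D3(BJ)/def2-SVP in the gas phase and a reaction energy of -29.8 kcal/mol in electronic energy between the separate, relaxed molecules of the two sides at M06-2X/6-311+G(d,p)//B3LYP-D3(BJ)/def2-SVP in the gas phase. The remaining level has a reaction energy of -30.0 kcal/mol in electronic energy between the separate, relaxed molecules of the two sides at ωB97X-D/def2-TZVP//B3LYP-D3(BJ)/def2-SVP in the gas phase.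

How far does each barrier stand from the starting figure? A sceptic wants each distance spelled out, level by level, in the same order. For the first level, from B3LYP-D3(BJ)/def2-SVP to B3LYP/6-31G(d)//B3LYP-D3(BJ)/def2-SVP the barrier, counted from the separated molecules, rises by 5.5 kcal/mol; both barriers are in electronic energy in the gas phase. For the second, from B3LYP-D3(BJ)/def2-SVP to B3LYP-D3(BJ)/def2-TZVP//B3LYP-D3(BJ)/def2-SVP the barrier, counted from the separated molecules, rises by 1.9 kcal/mol; both barriers are in electronic energy in the gas phase. Turning to the pair, from B3LYP-D3(BJ)/def2-SVP to M06-2X/6-31G(d)//B3LYP-D3(BJ)/def2-SVP the barrier, counted from the separated molecules, moves by 0.5 kcal/mol: the two values count as about the same; both barriers are in electronic energy in the gas phase. For its partner, from B3LYP-D3(BJ)/def2-SVP to M06-2X/6-311+G(d,p)//B3LYP-D3(BJ)/def2-SVP the barrier, counted from the separated molecules, rises by 2.1 kcal/mol; both barriers are in electronic energy in the gas phase. And for the remaining level, from B3LYP-D3(BJ)/def2-SVP to ωB97X-D/def2-TZVP//B3LYP-D3(BJ)/def2-SVP the barrier, counted from the separated molecules, rises by 4.0 kcal/mol; both barriers are in electronic energy in the gas phase.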